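`C[C:1](C)=[N+:8]([C:5](=O)O)[CH2-:7]`

C7-C5 to be made, C5-N8 to be broken: those are the two bonds you have to find in `C[C:1](C)=[N+:8]([C:5](=O)O)[CH2-:7]>>C[C:1](C)=[N:8][CH2:7][C:5](=O)O`. A carbon-carbon bond forms and a carbon-nitrogen bond breaks: this step and the other members of its class, steps that start from one molecule, taken from a public data set and computed anew, share this pattern of bonds. Membership goes by the changing bonds and by which of them share an atom, not by what else the molecule bears; the largest member has 10 non-hydrogen atoms.

What are you looking at on the left? A single open-chain molecule with two formal charges on neighbouring atoms. Count them: one plus and one minus, so the molecule carries no net charge. N8 bears the plus charge and has three partners: C1 through a double bond, C5 and C7 through single bonds. C7 bears the minus charge and two hydrogens, a methylene end with nothing else on it. C1 bears two methyl groups. C5 is the carbon of a carboxylic acid group, with its carbonyl oxygen and its hydroxyl group. Which atom changes partners? C5: it is bound to N8 on the left and to C7 on the right. And what do you have on the right? A molecule with no formal charges, and with C7-C5 as its new bond. C7 is now a methylene group between N8 and the acid group, and N8, with C5-N8 lost, has two partners. At the saddle point, three of the four labelled atoms, C5, C7 and N8, form a ring, and C1 lies outside it.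

In this class one molecule passes through the saddle point; level, geometries and harmonic frequencies: B3LYP-D3(BJ)/def2-SVP; an ideal gas, 298.15 K, 1 atm; barriers count from the minimum at the reactant end of the path. Zero-point energy, thermal enthalpy and entropy all change on the way up; the first two changes, and minus the temperature times the third, make the electronic barrier a free energy of activation. This step's barrier goes from 23.7 kcal/mol in electronic energy to 21.3 kcal/mol in free energy: by -2.4 kcal/mol. By itself the entropy term is -0.9 kcal/mol: on one molecule's way to the saddle point, translation and nearly all rotation stay as they were. 135 of this class's steps give a median correction of -1.6 kcal/mol; their middle four fifths span -3.1 kcal/mol to -0.2 kcal/mol; the step told here lies inside that range. To estimate a further step of this class, take 1.6 kcal/mol off its electronic barrier and expect to be within 1.5 kcal/mol, as for at least four in five counted steps. Applied here the rule yields 22.1 kcal/mol, the calculation 21.3 kcal/mol; that leaves 0.8 kcal/mol, which is inside the margin.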